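`C[C@:8]1(c2ccc(F)cc2)[CH2:4][CH:1]=[N:3]1`

I start with the ring. C8 carries a methyl group and a fluorophenyl group, and it is bonded to N3 and to C4. C4 is a methylene. C1 bears one hydrogen and is double-bonded to N3. So C8, C4, C1 and N3 close a four-membered ring.

The step as drawn is `C[C@:8]1(c2ccc(F)cc2)[CH2:4][CH:1]=[N:3]1>>C/[C:8](c1ccc(F)cc1)=[N:3]\[CH:1]=[CH2:4]`.

As drawn, from left to right, this step is a four-electron ring opening of a 1-azetine.

I read the bonds off the two sides. C4-C8 breaks. C1-N3 drops to a single bond. N3-C8 rises to a double bond. C4-C1 rises to a double bond. The methyl group and the fluorophenyl group stay on C8.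

Now the geometry. The saddle point and the minima on both sides were optimised at B3LYP-D3(BJ)/def2-SVP in gas phase. Every other level is a single point on those geometries. Two things are open. How high is the barrier at each level? How far does each value sit from the value at the geometry's own level?

What follows is electronic energy at B3LYP-D3(BJ)/def2-SVP in the gas phase, with each barrier counted from the reactant at its lowest located minimum, wherever nothing else is named.

I begin with a barrier of 30.1 kcal/mol above the reactant at its lowest located minimum, in electronic energy at B3LYP-D3(BJ)/def2-SVP in the gas phase. Swapping the basis set, I get a barrier of 30.4 kcal/mol above the reactant at its lowest located minimum, in electronic energy at B3LYP-D3(BJ)/6-31G(d)//B3LYP-D3(BJ)/def2-SVP in the gas phase. A third basis set brings a barrier of 28.7 kcal/mol above the reactant at its lowest located minimum, in electronic energy at B3LYP-D3(BJ)/def2-TZVP//B3LYP-D3(BJ)/def2-SVP in the gas phase. With a second functional, I write down a barrier of 33.6 kcal/mol above the reactant at its lowest located minimum, in electronic energy at PBE0-D3(BJ)/def2-SVP//B3LYP-D3(BJ)/def2-SVP in the gas phase. Its next basis set gives a barrier of 32.2 kcal/mol above the reactant at its lowest located minimum, in electronic energy at PBE0-D3(BJ)/def2-TZVP//B3LYP-D3(BJ)/def2-SVP in the gas phase. The third functional closes the list with a barrier of 36.7 kcal/mol above the reactant at its lowest located minimum, in electronic energy at ωB97X-D/def2-SVP//B3LYP-D3(BJ)/def2-SVP in the gas phase.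

Now the other end of the path. Where does the product sit at each level? I keep the same order.

I begin with a reaction energy that comes to -12.8 kcal/mol between the reactant and the product, each at its lowest located minimum, in electronic energy at B3LYP-D3(BJ)/def2-SVP in the gas phase. Then comes a reaction energy that comes to -11.3 kcal/mol between the reactant and the product, each at its lowest located minimum, in electronic energy at B3LYP-D3(BJ)/6-31G(d)//B3LYP-D3(BJ)/def2-SVP in the gas phase. The third entry is a reaction energy that comes to -13.9 kcal/mol between the reactant and the product, each at its lowest located minimum, in electronic energy at B3LYP-D3(BJ)/def2-TZVP//B3LYP-D3(BJ)/def2-SVP in the gas phase. I note next a reaction energy that comes to -7.5 kcal/mol between the reactant and the product, each at its lowest located minimum, in electronic energy at PBE0-D3(BJ)/def2-SVP//B3LYP-D3(BJ)/def2-SVP in the gas phase. After that stands a reaction energy that comes to -8.2 kcal/mol between the reactant and the product, each at its lowest located minimum, in electronic energy at PBE0-D3(BJ)/def2-TZVP//B3LYP-D3(BJ)/def2-SVP in the gas phase. The list ends on a reaction energy that comes to -5.6 kcal/mol between the reactant and the product, each at its lowest located minimum, in electronic energy at ωB97X-D/def2-SVP//B3LYP-D3(BJ)/def2-SVP in the gas phase.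

Back to the barrier. I take the levels one at a time, in the same order.

From B3LYP-D3(BJ)/def2-SVP to B3LYP-D3(BJ)/6-31G(d)//B3LYP-D3(BJ)/def2-SVP the barrier, counted from the reactant at its lowest located minimum, moves by 0.3 kcal/mol: the two values count as about the same; both barriers are in electronic energy in the gas phase. Next, from B3LYP-D3(BJ)/def2-SVP to B3LYP-D3(BJ)/def2-TZVP//B3LYP-D3(BJ)/def2-SVP the barrier, counted from the reactant at its lowest located minimum, falls by 1.4 kcal/mol; both barriers are in electronic energy in the gas phase. Turning to the second functional, from B3LYP-D3(BJ)/def2-SVP to PBE0-D3(BJ)/def2-SVP//B3LYP-D3(BJ)/def2-SVP the barrier, counted from the reactant at its lowest located minimum, rises by 3.5 kcal/mol; both barriers are in electronic energy in the gas phase. With its other basis set, from B3LYP-D3(BJ)/def2-SVP to PBE0-D3(BJ)/def2-TZVP//B3LYP-D3(BJ)/def2-SVP the barrier, counted from the reactant at its lowest located minimum, rises by 2.1 kcal/mol; both barriers are in electronic energy in the gas phase. For the final level, from B3LYP-D3(BJ)/def2-SVP to ωB97X-D/def2-SVP//B3LYP-D3(BJ)/def2-SVP the barrier, counted from the reactant at its lowest located minimum, rises by 6.6 kcal/mol; both barriers are in electronic energy in the gas phase.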